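The bonds first. In `C[C:3]1(C)[CH:2]=[CH:8][CH:6]=[C:1]([N+](=O)[O-])[S:9]1>>C[C:3](C)=[CH:2]/[CH:8]=[CH:6]\[C:1]([N+](=O)[O-])=[S:9]` one bond has to break, S9-C3, and none has to form.

I read the left side atom by atom. The ring has six atoms: S9, C1, C6, C8, C2 and C3. S9 is joined to C1 and to C3 by single bonds. C3 is saturated and carries two methyl groups. C1 carries the nitro group. The double bonds of the ring are C2-C8 and C6-C1.

Now the right side. The ring is open, so the atoms form a chain from C3 through C2, C8 and C6 to C1. S9 is bonded to C1 alone, and the nitro group stays on C1. The methyl groups stay on C3. The double bonds of the chain are C3-C2, C8-C6 and S9-C1. So S9-C1, C3-C2 and C8-C6 each rise to a double bond. C2-C8 and C6-C1 each drop to a single bond. S9 and C1 stay bonded on both sides of the arrow. So do C3 and C2, and C8 and C6. I commit to that reading.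

The step drawn here, read from left to right, is a six-electron ring opening of a 2H-thiopyran, in which the bond from sulfur to the saturated ring carbon breaks, to an open-chain thiocarbonyl compound with a cis middle double bond.

That settles the drawing. Now I walk the path, from the ring toward the chain, and I fix my terms for it. Unless something else is named, barriers are counted from the minimum at the reactant end of the path and given in electronic energy, in the gas phase, at B3LYP-D3(BJ)/def2-SVP. Bond orders are Wiberg bond orders in the IAO basis and charges are IAO charges.

My eye goes to S9-C3, the one bond that breaks. At 5% of the stretch of the path in which the bonds change, the electronic energy at B3LYP-D3(BJ)/def2-SVP in the gas phase is 9.0 kcal/mol above the minimum at the reactant end of the path, with S9-C3 at 2.02 Å (bond order 0.87).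

The same bond is my measure of progress from here on. At what point of the path is S9-C3 half changed? S9-C3 is half changed at 53% of the stretch of the path in which the bonds change.

S9 and C3 are still the atoms I watch. Where does the transition state lie? The transition state lies at 68% of that stretch. How high does it stand? The calculation gives a barrier of 24.3 kcal/mol above the minimum at the reactant end of the path, in electronic energy at B3LYP-D3(BJ)/def2-SVP in the gas phase. Beside that stands a barrier of 32.4 kcal/mol above the minimum at the reactant end of the path, in electronic energy at ωB97M-V/def2-TZVP//B3LYP-D3(BJ)/def2-SVP in the gas phase.

Is this transition state early or late? Early or late is judged here by the bond order: the breaking bond has come 72% of its way at the transition state (early under 40%, late over 60%), which makes it late; the place on the way, in per cent of the stretch, is a second measure.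

I note the shape of the whole change as well. Along the path the bonds change in one stage.

I look once more at S9-C3. At 99% of the stretch of the path in which the bonds change, the electronic energy at B3LYP-D3(BJ)/def2-SVP in the gas phase is 22.3 kcal/mol above the minimum at the reactant end of the path, with S9-C3 at 2.89 Å (bond order 0.10).

From the point at 99% of that stretch the energy has 4.2 kcal/mol yet to fall to the minimum at the product end of the path. The step as drawn carries an 18.1 kcal/mol reaction energy between the minima at the two ends of the path, in electronic energy at B3LYP-D3(BJ)/def2-SVP in the gas phase.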